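`Fc1cccc([C:10]([CH:2]=[C:1]=[O:6])=[O:8])c1.C[C:9]#[CH:7]`

The structures already fix the setting of this case. The ketone carbon C10 carries a fluorophenyl ring and the oxygen O8. Beside it stands C2, which bears one hydrogen and links C10 to the ketene carbon C1, and C1 carries O6. In the partner, C9 bears a methyl group and C7 bears one hydrogen. The reaction as drawn is `Fc1cccc([C:10]([CH:2]=[C:1]=[O:6])=[O:8])c1.C[C:9]#[CH:7]>>C[c:9]1[o:8][c:10](-c2cccc(F)c2)[cH:2][c:1](=[O:6])[cH:7]1`. The step drawn here, read from left to right, is a [4+2] cycloaddition of an alpha-oxoketene with an alkyne to a 4H-pyran-4-one. The two new bonds are O8-C9 and C1-C7. In the product as drawn, C10-C2 rises to a double bond, while O8-C10 and C2-C1 each drop to a single bond and C7-C9 drops from a triple to a double bond. The drawn product holds a six-membered ring.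

The forecaster reasoned that an alpha-oxoketene should be a very reactive four-atom component. It thought that a simple alkyne would be a poor two-atom partner, since its triple bond would have to distort. It judged that the fluorophenyl group would help a little. The forecaster inferred its barrier from these opposing points. For the energy of the step, it reasoned that two new bonds would replace one ketene pi bond and one alkyne pi bond. It expected the delocalised pyranone ring and its conjugation with the aryl group to make the step run downhill.

One convention governs what follows: unless something else is named, an energy here is an electronic energy at ωB97M-V/def2-TZVP on geometries from B3LYP-D3(BJ)/def2-SVP in the gas phase, and a barrier is counted from the separated molecules. The saddle point can be quoted in several ways, and the bare electronic energy is the natural start. The calculation finds a barrier in electronic energy above the separated molecules at ωB97M-V/def2-TZVP//B3LYP-D3(BJ)/def2-SVP in the gas phase that comes to 19.4 kcal/mol. The blind forecast of 24.0 kcal/mol for the barrier in electronic energy above the separated molecules at ωB97M-V/def2-TZVP//B3LYP-D3(BJ)/def2-SVP in the gas phase lies 4.6 kcal/mol over the calculated value.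

Zero-point energy is the vibrational energy that a molecule keeps even at absolute zero. With that term included, the step has a barrier in electronic energy with zero-point energy above the separated molecules at ωB97M-V/def2-TZVP//B3LYP-D3(BJ)/def2-SVP in the gas phase that comes to 20.3 kcal/mol. Thermal terms come next, and the first of them yields a barrier in enthalpy above the separated molecules at ωB97M-V/def2-TZVP//B3LYP-D3(BJ)/def2-SVP in the gas phase that comes to 19.7 kcal/mol. The free energy then gives a barrier in free energy (harmonic, 1 atm) above the separated molecules at ωB97M-V/def2-TZVP//B3LYP-D3(BJ)/def2-SVP in the gas phase that comes to 31.7 kcal/mol. Treating the low modes separately gives a barrier in free energy (low modes after Grimme, 1 atm) above the separated molecules at ωB97M-V/def2-TZVP//B3LYP-D3(BJ)/def2-SVP in the gas phase that comes to 32.3 kcal/mol. A change of standard state leads to a barrier in free energy (harmonic, 1 M) above the separated molecules at ωB97M-V/def2-TZVP//B3LYP-D3(BJ)/def2-SVP in the gas phase that comes to 29.9 kcal/mol. With both treatments in place, the step shows a barrier in free energy (low modes after Grimme, 1 M) above the separated molecules at ωB97M-V/def2-TZVP//B3LYP-D3(BJ)/def2-SVP in the gas phase that comes to 30.4 kcal/mol.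

The count may also start elsewhere, from the complex that the two molecules form. From that zero, the computed path has a barrier in electronic energy above the complex of the two partners at ωB97M-V/def2-TZVP//B3LYP-D3(BJ)/def2-SVP in the gas phase that comes to 24.0 kcal/mol. The same zero yields a barrier in free energy (harmonic, 1 atm) above the complex of the two partners at ωB97M-V/def2-TZVP//B3LYP-D3(BJ)/def2-SVP in the gas phase that comes to 26.9 kcal/mol. Counted from the complex of the two partners the barrier in electronic energy at B3LYP-D3(BJ)/def2-SVP in the gas phase is 5.9 kcal/mol higher than counted from the separated molecules. Keep basis-set superposition in mind: with a double-zeta basis, partners that sit close use each other's basis functions, so the complex and the saddle point both come out a few kcal/mol too low relative to the separated molecules.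

Where the step leads remains. The path ends at a -57.9 kcal/mol reaction energy in electronic energy between the minima at the two ends of the path at B3LYP-D3(BJ)/def2-SVP in the gas phase. The step also shows a -53.1 kcal/mol reaction energy in electronic energy between the minima at the two ends of the path at ωB97M-V/def2-TZVP//B3LYP-D3(BJ)/def2-SVP in the gas phase. It closes on a -57.7 kcal/mol reaction energy in electronic energy between the separate, relaxed molecules of the two sides at ωB97M-V/def2-TZVP//B3LYP-D3(BJ)/def2-SVP in the gas phase. The blind forecast of -55.0 kcal/mol for the reaction energy in electronic energy between the separate, relaxed molecules of the two sides at ωB97M-V/def2-TZVP//B3LYP-D3(BJ)/def2-SVP in the gas phase lies 2.7 kcal/mol over the calculated value.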